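In `C[C:4]#[N+:9][O-:7].C[C:5](C)=[CH:8]C=O>>C[C:4]1=[N:9][O:7][C:5](C)(C)[C@@H:8]1C=O`, two bonds have to be made, C4-C8 and O7-C5, and no bond breaks outright. One partner, `C[C:4]#[N+:9][O-:7]`, reacts through a chain of three heavy atoms. C4 carries a methyl group and is drawn with a triple bond to N9, N9 bears a positive formal charge, and O7, held to N9 by a single bond, bears a negative one. The other partner, `C[C:5](C)=[CH:8]C=O`, holds the C8-C5 double bond: C5 carries two methyl groups, and C8 carries one hydrogen and a formyl group.

Read across the two structures, the ends of the three-atom chain, C4 and O7, meet the ends of the double bond, C8 and C5. C4 and O7 each gain one new bond, and so do C8 and C5, while N9 gains none. In the product, C4 is bound to the carbon bearing the formyl group, and O7 to the carbon bearing the two methyl groups. These connections close a ring of five atoms as drawn: C4, N9, O7, C5 and C8.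

The other bonds can now be read off. C4-N9 drops to a double bond. C8-C5 drops to a single bond. N9-O7 is drawn as a single bond on both sides. The formal charges on N9 and O7 are gone in the product, which is drawn neutral at every atom. The formyl group stands unchanged on C8, and the hydrogen stays there too, while C8 becomes a stereocentre, drawn in one configuration.

At the saddle point the reacting atoms form a ring of five atoms, and the formyl group is turned s-trans to the reacting C8-C5 double bond. The drawn structures settle which atoms connect; they leave open how high the barrier is.

Energies are electronic, at B3LYP-D3(BJ)/def2-SVP; the barrier is counted from the complex of the two partners; each number in a solvent rests on single points at the gas-phase geometries and is set against the gas phase; 0.5 kcal/mol or less counts as about the same. The calculation gives this step a barrier of 16.4 kcal/mol in the gas phase. For acetonitrile, the conductor-like model leaves the barrier unchanged to the tenth of a kcal/mol; SMD leaves it unchanged to the tenth of a kcal/mol: both count as about the same as in the gas phase. For toluene, the conductor-like model leaves the barrier unchanged to the tenth of a kcal/mol; SMD raises it by 0.3 kcal/mol: both count as about the same as in the gas phase. Between the two solvents in the conductor-like model the barrier differs by 0.0 kcal/mol, which counts as about the same. The charges are IAO charges. The labelled atoms are the five of the drawn ring, C4, N9 and O7 from the three-atom chain and C5 and C8 from the carbon-carbon double bond: at them C4-C8 and O7-C5 form, C4-N9 drops to a double bond, C8-C5 drops to a single bond, and N9-O7 stays drawn as a single bond. At the transition state the labelled atoms bear about as much charge, signs aside, as at the reactant end of the path. Take 100 steps computed alike whose labelled atoms bear about as much charge, signs aside, at the transition state: acetonitrile in the conductor-like model lowers the barrier in 51 of them, leaves it about the same in 33 and raises it in 16; this step is among the 33 with about the same barrier; in SMD acetonitrile leaves this step's barrier about the same.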